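Bonds to make and break in `c1cc([C@H:7]2[CH:6]=[CH:2][CH2:3]2)co1>>c1cc(/[CH:7]=[CH:6]/[CH:2]=[CH2:3])co1`: C7-C3 breaks, and no pair of atoms gets a bond it lacked in the reactant. The step drawn here, read from left to right, is an electrocyclic ring opening of a cyclobutene. Start with the reactant, drawn with labels as `c1cc([C@H:7]2[CH:6]=[CH:2][CH2:3]2)co1`. Its four-membered carbon ring runs C7, C6, C2, C3 and back to C7. The one double bond of that ring lies between C6 and C2, while C7-C6 and C2-C3 are drawn single. C6 and C2 each bear one hydrogen. C3 is a methylene carbon with two hydrogens. C7 is the one substituted ring atom: it bears one hydrogen and a furan ring, and it is a stereocentre, drawn with a defined configuration. The furan is joined to C7 through a ring carbon that has no bond to the furan oxygen. None of the furan's bonds appears among the changes, so I can leave that ring alone as drawn.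

Now the changes. C7-C3 is the single bond across the carbon ring from the double bond, linking the methylene carbon to the carbon that bears the furan. Once C7-C3 breaks, the four carbons make an open chain with C7 and C3 as its ends. C7-C6 rises to a double bond, C2-C3 rises to a double bond, and C6-C2 drops to a single bond. The product, `[CH2:3]=[CH:2]/[CH:6]=[CH:7]/c1ccoc1`, is an open-chain diene with the furan ring on one end and a methylene at C3 on the other. C7 now bears one hydrogen and the furan ring, with no stereocentre left in the molecule, and the C7-C6 double bond is drawn trans, the furan ring and C2 on opposite sides of it.

B3LYP-D3(BJ)/def2-SVP, gas phase, for energies, geometries and harmonic frequencies alike; in this class one molecule passes through the saddle point, and both barriers count from the reactant at its lowest located minimum. Added here is the change in zero-point energy, the energy that a molecule's vibrations keep even at absolute zero. In electronic energy 27.8 kcal/mol, with zero-point energy 26.1 kcal/mol: this reaction's correction comes to -1.7 kcal/mol. 208 reactions of the class are counted: their median correction is -1.8 kcal/mol, and four of five run from -2.1 kcal/mol to -1.6 kcal/mol. What to try on a further reaction of the class: take off 1.8 kcal/mol, allow a margin of 0.3 kcal/mol; at least four cases in five stayed inside that. 27.8 kcal/mol less 1.8 kcal/mol leaves 26.0 kcal/mol; computed: 26.1 kcal/mol; the gap, 0.1 kcal/mol, lies inside the margin.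

How often such an estimate holds was counted on some computed cases of the class; for further cases it may hold less often.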